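Student: How high is the barrier when `CC1=C(C)NC(=O)C1` contracts to `[H]/N=C(\C)[C@@]1(C)CC1=O`, and how close can one come to it from the drawings alone?

Let us begin with what the forecaster could see. It had the two structures, the list of bonds that change, and the name of the method and the medium. It had no energy, no distance and no bond order from the calculation.

Here is the step with its labels: `C[C:6]1=[C:8](C)C[C:4](=O)[NH:1]1>>[H]/[N:1]=[C:6](\C)[C@@:8]1(C)C[C:4]1=O`. The reactant is a ring of five atoms in which N1 is bonded both to the carbonyl carbon C4 and to C6. C6 is drawn with a double bond to C8, and each of these two carbons carries a methyl group. In the step N1-C4 breaks and C4-C8 forms. C4, C8 and the methylene carbon between them then make a ring of three atoms with the carbonyl group still on C4. N1 keeps its hydrogen, and N1-C6 rises to a double bond. C6-C8 drops to a single bond. The four reacting atoms N1, C4, C8 and C6 form a ring of four at the transition state.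

Now the reasoning from the drawings. The forecaster reasoned that the product side gives up the conjugation between N1 and the carbonyl group on C4. It thought that the small ketone ring would be costly to build and that the carbonyl group would get nothing back in return. The forecaster concluded that the step should run strongly against the energy, and it expected a correspondingly demanding climb. The forecaster inferred that the transition state should lie late on the path. It expected the new bond to be substantially made there, and it expected the old bond to be stretched to a somewhat smaller distance. The forecaster argued that the bond from nitrogen to the carbonyl carbon would resist cleavage until the new bond had largely formed.

We turn to the geometry of the saddle point, and the new bond comes up for inspection. The calculation gives a C4-C8 distance of 1.87 Å at the transition state, against a C4-C8 distance of 1.50 Å at the product end of the path. On this length, the blind forecast of 2.00 Å for C4-C8 at the transition state came out 0.13 Å too long, which counts as a hit. The other bond to look at is the one that opens. The calculation gives an N1-C4 distance of 1.38 Å at the reactant end of the path and an N1-C4 distance of 2.21 Å at the transition state. On this length, the forecast of 1.95 Å for N1-C4 came out 0.26 Å too short.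

How far has each bond come? A word on terms: by bond order is meant the Wiberg bond order in the IAO basis, by charge the IAO charge, at B3LYP-D3(BJ)/def2-SVP. By that count, C4-C8 has made 49% of its change in bond order at the transition state, and N1-C4 has made 80% of its change in bond order. The guess that N1-C4 would resist cleavage until the new bond had largely formed does not hold. The calculation adds that on average the two forming and breaking bonds stand at 64% of their change in bond order. The two bonds that only shift in order appear as N1-C6 with a bond order of 1.56 and C6-C8 with a bond order of 1.21. On the place of the saddle point along the path: the blind forecast that the transition state would be late holds: the saddle point is late.

The motion across the saddle point has a single imaginary frequency of 550i cm-1, and the path has a single stage.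

That leaves the energies, and a convention for them: what follows is electronic energy at ωB97M-V/def2-TZVP on geometries from B3LYP-D3(BJ)/def2-SVP in the gas phase wherever nothing else is named, with each barrier counted from the minimum at the reactant end of the path. Between the two ends the calculation gives a 49.7 kcal/mol reaction energy in electronic energy between the minima at the two ends of the path at ωB97M-V/def2-TZVP//B3LYP-D3(BJ)/def2-SVP in the gas phase. For the climb itself, two other functionals can be asked on the same geometries. One gives a barrier in electronic energy above the minimum at the reactant end of the path at B3LYP-D3(BJ)/def2-SVP in the gas phase that comes to 72.8 kcal/mol. Another gives a barrier in electronic energy above the minimum at the reactant end of the path at M06-2X/def2-TZVP//B3LYP-D3(BJ)/def2-SVP in the gas phase that comes to 72.4 kcal/mol. The value that answers your question is a barrier in electronic energy above the minimum at the reactant end of the path at ωB97M-V/def2-TZVP//B3LYP-D3(BJ)/def2-SVP in the gas phase that comes to 72.0 kcal/mol. On the height of the climb: the blind forecast of 60.0 kcal/mol for the barrier in electronic energy above the minimum at the reactant end of the path at ωB97M-V/def2-TZVP//B3LYP-D3(BJ)/def2-SVP in the gas phase came out 12.0 kcal/mol too low.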